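Both paths start from the same molecule, `CCO[C:7]1=[CH:1][CH:6]=[CH:2][C@@H:4]1[Si:5](C)(C)C`, a five-membered carbon ring with two double bonds, an ethoxy group on one ring carbon and a trimethylsilyl group on the saturated ring carbon beside it. Both paths also lose the same bond: Si5-C4 breaks, and the silicon moves across to a ring neighbour of C4. What has to be known is which neighbour. C4 has two of them: C7, which carries the ethoxy group, and C2, which carries a hydrogen.

Path 2 goes to C7: `CCO[C:7]1=[CH:1][CH:6]=[CH:2][C@@H:4]1[Si:5](C)(C)C>>CCO[C@@:7]1([Si:5](C)(C)C)[CH:1]=[CH:6][CH:2]=[CH:4]1`. Here Si5-C7 forms, and C7 ends up carrying both the silicon and the ethoxy group. C7-C1 and C6-C2 drop to single bonds, while C1-C6 and C4-C2 rise to double bonds.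

Path 1 goes to C2: `CCO[C:7]1=[CH:1][CH:6]=[CH:2][C@@H:4]1[Si:5](C)(C)C>>CCO[C:7]1=[CH:4][C@@H:2]([Si:5](C)(C)C)[CH:6]=[CH:1]1`. Here Si5-C2 forms. C1-C7 and C2-C6 drop to single bonds, while C4-C7 and C6-C1 rise to double bonds.

Three things are open. How long are the two silicon-carbon bonds at each transition state? How much of each bond change has happened there? Which of the two neighbours has the lower barrier?

Take path 2, where the two silicon-carbon bonds are the thing to look at. The optimised structure has lengths of 2.24 Å for Si5-C7 and 2.22 Å for Si5-C4 at the transition state of path 2. A length alone gives no share of a change, and for that a bond order has to be defined: by bond order is meant the Wiberg bond order in the IAO basis, at B3LYP-D3(BJ)/def2-SVP. Si5-C7 has made 47% of its change in bond order at the transition state of path 2, and Si5-C4 has made 53% of its change in bond order.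

The same two questions go to path 1. In the calculation one finds lengths of 2.18 Å for Si5-C2 and 2.18 Å for Si5-C4 at the transition state of path 1. Si5-C2 has made 49% of its change in bond order, and Si5-C4 has made 51% of its change in bond order.

Now the question of height, and a convention has to be fixed for it. What follows is electronic energy at ωB97M-V/def2-TZVP on geometries from B3LYP-D3(BJ)/def2-SVP in the gas phase wherever nothing else is named, with each barrier counted from the reactant at its lowest located minimum. On that footing, going from path 1 to path 2 raises the barrier in electronic energy above the reactant at its lowest located minimum at ωB97M-V/def2-TZVP//B3LYP-D3(BJ)/def2-SVP in the gas phase by 3.2 kcal/mol, from 18.2 kcal/mol to 21.4 kcal/mol. Between the two neighbours of C4, path 1 is favoured over path 2, of the paths computed.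

What differs at the two transition states? The bond that breaks in both paths is the one that can be compared directly: Si5-C4 at the transition state of path 2, 2.22 Å, is longer than that bond at the transition state of path 1, 2.18 Å. Does its share of change differ too? The share of its change in bond order that Si5-C4 has made at the transition state of path 1, 51%, and that at the transition state of path 2, 53%, are about the same.

And how do the two silicon-carbon bonds stand to each other within each path? Si5-C4 and Si5-C2 are about equally far along at the transition state of path 1, and Si5-C7 at the transition state of path 2, 2.24 Å, and Si5-C4, 2.22 Å, are about the same. Where along the path does each saddle point sit? The transition state is central in both paths.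

What of the two products, set against the reactant? The reaction energy in electronic energy between the separate, relaxed molecules of the two sides at ωB97M-V/def2-TZVP//B3LYP-D3(BJ)/def2-SVP in the gas phase on path 2, 11.5 kcal/mol, is higher than that on path 1, 0.7 kcal/mol.

One last check remains, on the energy method itself. The barrier in electronic energy above the reactant at its lowest located minimum at B3LYP-D3(BJ)/def2-SVP in the gas phase on path 1, 19.7 kcal/mol, is lower than that on path 2, 22.7 kcal/mol.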